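Which of the two new bonds has come further at the transition state of this step, and how high is the barrier to reach it?

The step as drawn is `C[C:9]#[N+:7][CH2-:1].C1CC[C:3](=[O:6])C1>>C[C:9]1=[N:7][CH2:1][O:6][C:3]12CCCC2`. As drawn, from left to right, this step is a 1,3-dipolar cycloaddition of a nitrile ylide to a carbonyl group. Partner A is `[CH2-:1][N+:7]#[C:9]C`, which bears C1, N7 and C9, and partner B is `[O:6]=[C:3]1CCCC1`, which bears C3 and O6. Partner A carries a methyl group on C9 and a methylene end at C1, with N7 between them, and partner B offers its carbonyl group, C3 and O6. Two bonds form, C9-C3 and C1-O6, while N7-C9 drops from a triple to a double bond and C3-O6 drops to a single bond. The product holds two five-membered rings that share one carbon.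

How long are the two forming bonds at the saddle point? The optimised structure has C9-C3 at 2.12 Å and C1-O6 at 2.35 Å at the transition state. The path ends with C9-C3 at 1.53 Å at the product end of the path and C1-O6 at 1.42 Å. For the progress of each bond, by bond order is meant the Wiberg bond order in the IAO basis, by charge the IAO charge, at B3LYP-D3(BJ)/def2-SVP. How far has each come? C9-C3 has made 39% of its change in bond order at the transition state, while C1-O6 has made 19% of its change in bond order. C9-C3 is further along than C1-O6 at the transition state, because the bond order of C1-O6 at the transition state, 0.19, is smaller than that of C9-C3, 0.37. Where does this put the saddle point between the two ends? The saddle point is early, and the path runs in one stage. The saddle point has a single imaginary frequency of 307i cm-1. How is the stretching in that mode shared between the two bonds? C9-C3 makes up 48% of the stretching of the two forming bonds in the imaginary mode, and C1-O6 makes up 52% of the stretching of the two forming bonds in the imaginary mode.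

How high is the climb from the complex? Energies are given in electronic energy at M06-2X/def2-TZVP//B3LYP-D3(BJ)/def2-SVP in the gas phase, unless something else is named, and a barrier is counted from the complex of the two partners. The climb comes out as a barrier of 12.1 kcal/mol in electronic energy above the complex of the two partners at M06-2X/def2-TZVP//B3LYP-D3(BJ)/def2-SVP in the gas phase. What does bending each partner into shape cost? The electronic distortion energy of partner A at B3LYP-D3(BJ)/def2-SVP in the gas phase, 12.0 kcal/mol, and that of partner B, 11.1 kcal/mol, are about the same. The 12.0 kcal/mol of electronic energy to distort partner A, the 11.1 kcal/mol of electronic energy to distort partner B and the electronic interaction energy of -19.4 kcal/mol between them add up to the barrier of 3.7 kcal/mol in electronic energy above the separated molecules at B3LYP-D3(BJ)/def2-SVP in the gas phase.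

Which partner gives electrons to the other? Partner A has given up 0.27 e of charge at the transition state, and partner B has taken up 0.27 e of charge at the transition state. Which frontier orbital pair lies closer in energy? The gap from the HOMO of partner A to the LUMO of partner B at B3LYP-D3(BJ)/def2-SVP, 4.8 eV, is smaller than the gap from the HOMO of partner B to the LUMO of partner A at B3LYP-D3(BJ)/def2-SVP, 6.5 eV.

Where does the step end, once the ring has closed? The calculation arrives at a reaction energy in electronic energy between the minima at the two ends of the path at M06-2X/def2-TZVP//B3LYP-D3(BJ)/def2-SVP in the gas phase that comes to -50.6 kcal/mol.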